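`[CH:1]#[N+:3][CH2-:9].COC(=O)O[CH:4]=[CH2:6]>>COC(=O)O[C@@H:4]1[CH:1]=[N:3][CH2:9][CH2:6]1`

`C[C:1]#[N+:3][CH2-:9].COC(=O)O[CH:4]=[CH2:6]>>COC(=O)O[C@@H:4]1[C:1](C)=[N:3][CH2:9][CH2:6]1`

Taken from left to right as drawn, each of the two reactions is a 1,3-dipolar cycloaddition of a nitrile ylide to an alkene.

One thing separates the two drawings: C1 carries a hydrogen in the hydrogen member and a methyl group in the methyl member. Two molecules stand on the left-hand side of each reaction. One is the nitrile ylide, a chain with N3 in the middle, C1 at one end and the methylene carbon C9 at the other; a carbon-nitrogen triple bond lies on the C1 side, N3 carries a positive charge and C9 a negative one. The other is the alkene, in which a double bond joins C4 and C6, and C4 bears the oxygen of the carbonate group.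

One molecule stands on the right-hand side, a five-membered ring with one nitrogen in it. The ring runs C4, C1, N3, C9, C6 and back to C4. For both members, C1-C4 forms and C9-C6 forms. No bond is gone outright. C4-C6 drops to a single bond, the carbon-nitrogen triple bond is a double bond on the right, and the two formal charges are gone.

The changed group sits directly on C1, an atom whose bonds change, on both sides: at the end of the ylide chain on the left, and on the ring carbon between N3 and C4 on the right.

Only the level changes; the reaction energies stay electronic and in the gas phase; one definition serves both members: right-hand side less left-hand side, taken between the separate, relaxed molecules of the two sides; the four numbers rest on the structures optimised at B3LYP-D3(BJ)/def2-SVP; lower means further towards the negative; at 1.0 kcal/mol or less apart, two reaction energies are too close to call.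

At B3LYP-D3(BJ)/def2-SVP the hydrogen member shows a reaction energy of -69.4 kcal/mol, the methyl member one of -72.1 kcal/mol: the methyl member is lower in reaction energy by 2.7 kcal/mol.

The hydrogen member has a reaction energy of -65.4 kcal/mol at B3LYP-D3(BJ)/def2-TZVP, the methyl member one of -67.3 kcal/mol; the difference comes to 1.9 kcal/mol, and the lower value belongs to the methyl member.

The difference, the methyl member's reaction energy less the hydrogen member's, is itself a reaction energy: that of a formal exchange, the methyl member's reaction run forwards and the hydrogen member's run backwards.

As the level changes, the hydrogen member's reaction energy shifts by +4.0 kcal/mol, the methyl member's by +4.8 kcal/mol; that takes the difference from -2.7 kcal/mol to -1.9 kcal/mol: a change of 0.8 kcal/mol.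

For 328 counted pairs from 315 reactions of the class, one reaction energy shifts by 5.0 kcal/mol and a pair's difference by 0.5 kcal/mol (median sizes); in eight pairs out of ten the difference changes by 1.1 kcal/mol at most; 225 pairs can be ranked at B3LYP-D3(BJ)/def2-SVP, and at B3LYP-D3(BJ)/def2-TZVP the ranking is unchanged in 195, reversed in none and lost, as too close, in 30; the pairs counted for the class include this pair.

In the case of one more pair from this class, take the difference at B3LYP-D3(BJ)/def2-TZVP to be its value at B3LYP-D3(BJ)/def2-SVP: within 1.1 kcal/mol of that value eight times out of ten; the lower member stays the lower in 195 of 225 pairs that can be ranked; for a single reaction energy the median shift is 5.0 kcal/mol: at least twice a difference's 0.5 kcal/mol; what is measured is the change of level, not the error of either level.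

Carried over unchanged, this pair's difference would be off by 0.8 kcal/mol, within the 1.1 kcal/mol allowed; the ranking is the same both times: the methyl member lies lower at B3LYP-D3(BJ)/def2-SVP and at B3LYP-D3(BJ)/def2-TZVP.

How often such an estimate holds was counted on some computed cases of the class; for further cases it may hold less often.

With the geometries unchanged, a better level, ωB97M-V/def2-TZVP, gives reaction energies of -76.0 kcal/mol for the hydrogen member and -78.6 kcal/mol for the methyl member.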